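In `Br[c:7]1[cH:6][cH:9][cH:8]o1` the bromine stands on C7, next to the ring oxygen, and C8, on the far side of that oxygen, bears a hydrogen. In `[O:4]=[CH:5]c1cc(F)cc(F)c1` the carbonyl carbon C5 carries a hydrogen and the difluorophenyl ring, and O4 is the carbonyl oxygen. The whole step is drawn as `Br[c:7]1o[cH:8][cH:9][cH:6]1.Fc1cc(F)cc([CH:5]=[O:4])c1>>Fc1cc(F)cc([C@@H:5]2[C@H:8]3O[C@:7](Br)([CH:6]=[CH:9]3)[O:4]2)c1`.

The step drawn here, read from left to right, is a hetero-Diels-Alder reaction of a diene with a heterodienophile.

C8-C5 and C7-O4 are the two new bonds. C5-O4 drops to a single bond, C9-C6 rises to a double bond, and C8-C9 and C6-C7 drop to single bonds. The reacting atoms form a ring of six atoms at the endo transition state, and C7 ends up bearing the bromine and two oxygens.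

The forecaster reasoned that the furan would make a poor diene because it would give up its ring stabilisation. It expected the carbonyl group to be a weak dienophile because the carbon-oxygen double bond should be strong. The forecaster concluded that both factors would raise the barrier. For the overall energy, the forecaster reasoned that the two new sigma bonds would outweigh the lost pi bonds and ring stabilisation, so the reaction should come out downhill. It expected the bicyclic product and the lost conjugation of the aryl group to trim that gain.

To put numbers on the step, here the level is ωB97M-V/def2-TZVP//B3LYP-D3(BJ)/def2-SVP in the gas phase, energies are told in electronic energy and a barrier is measured from the separated molecules, save where something else is named. The calculation places the saddle point at a barrier that comes to 23.1 kcal/mol in electronic energy above the separated molecules at ωB97M-V/def2-TZVP//B3LYP-D3(BJ)/def2-SVP in the gas phase. As for the height of this climb, the blind forecast of 27.0 kcal/mol for the barrier in electronic energy above the separated molecules at ωB97M-V/def2-TZVP//B3LYP-D3(BJ)/def2-SVP in the gas phase proved 3.9 kcal/mol too high.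

That figure depends on the kind of energy quoted. Including zero-point energy yields a barrier that comes to 24.2 kcal/mol in electronic energy with zero-point energy above the separated molecules at ωB97M-V/def2-TZVP//B3LYP-D3(BJ)/def2-SVP in the gas phase. Enthalpy gives a barrier that comes to 23.6 kcal/mol in enthalpy above the separated molecules at ωB97M-V/def2-TZVP//B3LYP-D3(BJ)/def2-SVP in the gas phase. The harmonic free energy brings a barrier that comes to 37.7 kcal/mol in free energy (harmonic, 1 atm) above the separated molecules at ωB97M-V/def2-TZVP//B3LYP-D3(BJ)/def2-SVP in the gas phase. Treating the low modes after Grimme leads to a barrier that comes to 38.8 kcal/mol in free energy (low modes after Grimme, 1 atm) above the separated molecules at ωB97M-V/def2-TZVP//B3LYP-D3(BJ)/def2-SVP in the gas phase.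

The standard state of a free energy for dissolved species is the reference concentration at which each species is taken to be present, on the molar scale. On that scale the harmonic treatment gives a barrier that comes to 35.8 kcal/mol in free energy (harmonic, 1 M) above the separated molecules at ωB97M-V/def2-TZVP//B3LYP-D3(BJ)/def2-SVP in the gas phase. The Grimme treatment of the low modes there gives a barrier that comes to 36.9 kcal/mol in free energy (low modes after Grimme, 1 M) above the separated molecules at ωB97M-V/def2-TZVP//B3LYP-D3(BJ)/def2-SVP in the gas phase.

The level of theory is the other variable examined here. Across the levels, one set of structures, the saddle point and the minima on both sides as optimised at B3LYP-D3(BJ)/def2-SVP, gives a barrier in electronic energy above the separated molecules in the gas phase of 23.1 kcal/mol at B3LYP-D3(BJ)/def2-SVP, 29.7 kcal/mol at B3LYP/6-31G(d), 20.9 kcal/mol at PBE0-D3(BJ)/def2-TZVP, 24.0 kcal/mol at ωB97X-D/def2-SVP and 23.1 kcal/mol at ωB97M-V/def2-TZVP. Set against the geometry's own level, in electronic energy in the gas phase, the change from B3LYP-D3(BJ)/def2-SVP to B3LYP/6-31G(d)//B3LYP-D3(BJ)/def2-SVP raises the barrier, counted from the separated molecules, by 6.6 kcal/mol. On the same footing, in electronic energy in the gas phase, the change from B3LYP-D3(BJ)/def2-SVP to PBE0-D3(BJ)/def2-TZVP//B3LYP-D3(BJ)/def2-SVP lowers the barrier, counted from the separated molecules, by 2.2 kcal/mol. The last comparison of this kind concerns the remaining hybrid: in electronic energy in the gas phase, the change from B3LYP-D3(BJ)/def2-SVP to ωB97X-D/def2-SVP//B3LYP-D3(BJ)/def2-SVP moves the barrier, counted from the separated molecules, by 0.9 kcal/mol: the two values count as about the same.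

The step ends at the bicyclic product. The step carries a 1.3 kcal/mol reaction energy in electronic energy between the separate, relaxed molecules of the two sides at ωB97M-V/def2-TZVP//B3LYP-D3(BJ)/def2-SVP in the gas phase. The blind forecast of -7.0 kcal/mol for the reaction energy in electronic energy between the separate, relaxed molecules of the two sides at ωB97M-V/def2-TZVP//B3LYP-D3(BJ)/def2-SVP in the gas phase proved 8.3 kcal/mol too low. The path carries a 6.0 kcal/mol reaction energy in electronic energy between the minima at the two ends of the path at ωB97M-V/def2-TZVP//B3LYP-D3(BJ)/def2-SVP in the gas phase. Its minima also show a 13.6 kcal/mol reaction energy in electronic energy between the minima at the two ends of the path at B3LYP-D3(BJ)/def2-SVP in the gas phase.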